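Let us put on the board what the forecaster could see, and what stayed hidden. It saw the two drawn structures, the list of bonds that change, and the question. It saw no number at all. The reactant is `C=[N:4]/C=[C:8](/C)[CH2:1]C` and the product is `C=[N+:4](/C=[C-:8]/C)[CH2:1]C`. The ethyl group is attached through its methylene carbon C1. In the reactant C1 is bonded to C8, the alkene carbon that also carries a methyl group. In the product C1 is bonded to N4. Two changes are needed: C1-C8 breaks, and C1-N4 forms. N4 and C8 are separated by one carbon, so the reacting atoms close a ring of four. As drawn, the product carries a formal positive charge on the nitrogen and a formal negative charge on the carbon that the ethyl group has left.

Now the reasoning from the structures alone. The forecaster reasoned that the electron pair of the breaking bond would stay on the carbon, and that nitrogen would take the positive charge. It reasoned that a product with separated charges and no surrounding medium should lie high above the neutral reactant. The forecaster argued that a saturated carbon bridging a four-membered arrangement would have poor overlap, so the barrier should be intrinsically high. The forecaster thought that the methyl group would give only weak support to the developing negative charge. From the costly product the forecaster concluded that the transition state should look like that product, that is, late. It pictured the old bond as the longer of the two at the saddle point, and the new bond was expected to be somewhat tighter.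

We turn to the calculation, geometry before energy. At the start we have C1-C8 at 1.51 Å at the reactant end of the path, and at the other end the calculation gives C1-N4 at 1.49 Å at the product end of the path. Between them the calculation locates a saddle point with C1-N4 at 2.07 Å and C1-C8 at 2.42 Å at the transition state, and it carries a single imaginary frequency of 498i cm-1. As for the shape of the route, the path runs in one stage.

How far have the two bonds changed at that point? A word on definitions: by bond order is meant the Wiberg bond order in the IAO basis, by charge the IAO charge, at B3LYP-D3(BJ)/def2-SVP. The calculation gives a C1-N4 bond order of 0.40 at the transition state and a C1-C8 bond order of 0.41. In terms of progress, C1-N4 stands at 42% of its change in bond order, and C1-C8 stands at 61% of its change in bond order. On average the two forming and breaking bonds stand at 52% of their change in bond order. For the carbon that is left by the ethyl group, the calculation gives 0.05 e on C8 at the reactant end of the path and then -0.19 e on C8 at the transition state.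

Now we need energies, and a convention for them: what follows is electronic energy at ωB97M-V/def2-TZVP on geometries from B3LYP-D3(BJ)/def2-SVP in the gas phase wherever nothing else is named, with each barrier counted from the minimum at the reactant end of the path. For the climb the calculation gives a barrier of 108.2 kcal/mol in electronic energy above the minimum at the reactant end of the path at ωB97M-V/def2-TZVP//B3LYP-D3(BJ)/def2-SVP in the gas phase. For the whole step it gives a reaction energy of 66.3 kcal/mol in electronic energy between the minima at the two ends of the path at ωB97M-V/def2-TZVP//B3LYP-D3(BJ)/def2-SVP in the gas phase.

We go through the items one by one. On the height of the climb: the blind forecast of 50.0 kcal/mol for the barrier in electronic energy above the minimum at the reactant end of the path at ωB97M-V/def2-TZVP//B3LYP-D3(BJ)/def2-SVP in the gas phase came out 58.2 kcal/mol too low. On the place of the saddle point along the route: the blind forecast that the transition state would be late does not hold: this is a central transition state. On the bond to nitrogen: the blind forecast of 1.95 Å for C1-N4 at the transition state came out 0.12 Å too short, which counts as a hit. On the bond to the alkene carbon: the forecast of 2.25 Å for C1-C8 came out 0.17 Å too short.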